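`C[C:3](=[CH2:9])[CH2:5]O.C=[C:8]=[NH:2]`

Let us put the bonds on the board. C9-C8 forms, N2-H5 forms, and C5-H5 breaks. Those are the three events drawn in `C[C:3](=[CH2:9])[CH2:5]O.C=[C:8]=[NH:2]>>C=[C:8]([NH2:2])[CH2:9]/[C:3](C)=[CH:5]\O`.

The partners are `C[C:3](=[CH2:9])[CH2:5]O` and `C=[C:8]=[NH:2]`. In the alcohol, C3 carries a methyl group, a double bond to the methylene end C9, and a single bond to C5. C5 bears the hydroxyl group and the hydrogen H5 that has to leave. In the other partner, C8 is the middle carbon of a cumulated unit, doubly bonded to a terminal methylene on one side and to N2 on the other.

Now we trace the connectivity. C9 attacks C8, C8 is attached to N2, N2 takes H5, H5 comes off C5, C5 is attached to C3, and C3 is attached to C9. We go round and count: the reacting atoms form a ring of six atoms at the transition state. Inside that ring the drawn structures also shift their multiple bonds. C9-C3 drops to a single bond, C3-C5 rises to a double bond, and C8-N2 drops to a single bond. The product `C=[C:8]([NH2:2])[CH2:9]/[C:3](C)=[CH:5]\O` is then an enol joined through C9 to an enamine carbon.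

What do we want to know? Where along the path does the transition state lie? Do the bond changes come in one sweep or in separate episodes? How high is the climb? And where do the atoms stand at the product end?

We need conventions to talk about this. For the bookkeeping of bonding, the charges are IAO charges and the bond orders are of Wiberg's kind, in the IAO basis. For the energies, the level is B3LYP-D3(BJ)/def2-SVP in the gas phase and the energies are given in electronic energy, unless something else is named; a barrier is counted from the complex of the two partners.

On the overall course, along the path the bonds change in one stage. As for the location of the top, the transition state comes at 51% of the stretch of the path in which the bonds change, and judged by how far the bond changes have come, the transition state is central.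

Let us walk to that top and look at the ring there: the carbon-carbon contact, and H5 between its two hosts C5 and N2. The calculation finds that 51% into the stretch of the path in which the bonds change, the electronic energy at B3LYP-D3(BJ)/def2-SVP in the gas phase stands at 35.4 kcal/mol above the complex of the two partners; C9-C8 is 2.04 Å long (bond order 0.44), N2-H5 is 1.44 Å long (0.35), C5-H5 is 1.28 Å long (0.53).

Each of the three bonds has its own midpoint on the path. In the computed bond orders, C9-C8 reaches half of its change at 54% of the stretch of the path in which the bonds change, N2-H5 reaches half of its change at 55% of that stretch, and C5-H5 reaches half of its change at 53% of that stretch.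

How high is the climb, then? The path's own top corresponds to a barrier in electronic energy above the complex of the two partners at B3LYP-D3(BJ)/def2-SVP in the gas phase that comes to 35.4 kcal/mol. A single-point energy on the same geometries yields a barrier in electronic energy above the complex of the two partners at ωB97M-V/def2-TZVP//B3LYP-D3(BJ)/def2-SVP in the gas phase that comes to 40.4 kcal/mol.

What remains is the product end. There we look at the length of the new carbon-carbon link, at H5 on nitrogen, and at its distance from C5. In the optimised path, 99% into the stretch of the path in which the bonds change, the electronic energy at B3LYP-D3(BJ)/def2-SVP in the gas phase stands at 4.6 kcal/mol below the complex of the two partners; C9-C8 is 1.65 Å long (bond order 0.91), N2-H5 is 1.02 Å long (0.87), C5-H5 is 1.95 Å long (0.04).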